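A: Here is the drawing. `c1[c:3]([NH:1][C:7]([c:5]2[n:2]cc(C#N)[nH]2)=[O:6])c(C2=CCCC2)cc(C2CCNCC2)c1` Walk me along it?

B: Begin at the piperidine ring, bonded through the carbon across from its ring nitrogen to a benzene ring. That benzene ring also carries a cyclopentene ring, attached through an alkene carbon at the position beside C3. C3 is bonded to N1, which holds H1 and C7. C7 carries O6 and joins C5 of an imidazole ring, with N2 beside C5 and a nitrile group on the far side of that ring. The moving part is C7-N1. The step is a rotation around the bond from carbon to nitrogen in an N-aryl amide.

A: What supplied the numbers?

B: Both geometries and energies come from OrbMol v2, a neural network potential.

A: The forecaster, given only the drawing and the motion, took the start for the unusual cis form of the secondary amide, with the aryl ring crowding the imidazole and forced to twist by the ortho cyclopentenyl group. The end looked like the ordinary trans form, where H1 could reach toward the lone pair of N2 and the dipoles lined up, and the forecaster judged it clearly downhill, by more than in simple anilides. The barrier, the forecaster reasoned, came from breaking the resonance between N1 and the carbonyl. The electron-poor cyanoimidazole acyl group seemed to strengthen that resonance a little, while the twisted aryl group competed only weakly for the lone pair on N1. Counting from the cis start, which lay above the trans form, the climb looked smaller than the usual cost for a secondary amide. At the transition state the lone pair on N1 stood perpendicular to the carbonyl system, and C7-N1 was pictured stretching to almost a single bond.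

B: H1 and C3 trade places: H1 is on the side of O6 before the turn, C3 after the turn. The torsion angle O6-C7-N1-H1 goes from about 0° through 65° at the saddle point to about 180°. The dihedral angle O6-C7-N1-C3 reads -61° at the transition state, against about 165° before the turn and about 0° after the turn. N1-C3 turns as well on the way.

A: And the top of the path?

B: At the transition state both groups on N1 lean toward O6, one on each face of the carbonyl plane. C7-N1 runs from 1.35 Å through 1.42 Å in the transition structure to 1.35 Å. On the axis at the transition state the forecaster offered 1.43 Å, which is 0.01 Å too long. The sum of the three bond angles at N1 reads about 335° in the transition structure, against 359° before the turn and 360° after the turn. C7-O6 reads 1.21 Å at the saddle point, against 1.22 Å before the turn and 1.22 Å after the turn. The tilt about C5-C7, counted from flat, goes from about 15° before the turn to about 0° at the saddle and to about 0° after the turn.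

A: And the energies?

B: The scale is gas-phase electronic energy, from the starting minimum. The path makes a climb of 16.6 kcal/mol to the saddle point. The barrier is that of a single initial conformer. For the barrier the forecast stood at 13.0 kcal/mol, 3.6 kcal/mol too low. Counted from the start, the final form is 5.2 kcal/mol lower. The guess of -6.0 kcal/mol for the end minus the start proved 0.8 kcal/mol too low. The final form faces a return barrier of 21.8 kcal/mol. The potential was built to copy ωB97M-V in def2-TZVPD.

A: Does any path stay uncomputed?

B: Just one of the two paths over the top was followed.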